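`CO[C:2]1=[CH:7][CH:9]=[CH:6][C@@H:4]1[SiH3:8]>>CO[C:2]1([SiH3:8])[CH:7]=[CH:9][CH:6]=[CH:4]1`

`O=C[C:2]1=[CH:7][CH:9]=[CH:6][C@H:4]1[SiH3:8]>>O=C[C:2]1([SiH3:8])[CH:7]=[CH:9][CH:6]=[CH:4]1`

Taken from left to right as drawn, the one reaction is a [1,5]-sigmatropic shift of a silyl group around a cyclopentadiene ring and so is the other.

Both the methoxy member and the formyl member have a five-membered carbon ring, made up of C2, C7, C9, C6 and C4, and one silyl group around Si8. On the left-hand side of each reaction, Si8 is bonded to C4, which also carries one hydrogen, and C2 is the neighbouring ring atom. On the right-hand side, C2 carries Si8, and C4 is a ring carbon with one hydrogen. The same bonds change in both reactions: Si8-C2 forms and Si8-C4 breaks. C4-C6 and C7-C9 rise to double bonds, while C2-C7 and C9-C6 drop to single bonds. The one group that is changed is the substituent on C2, bonded through oxygen in the methoxy member and through the carbonyl carbon in the formyl member. On each side it sits directly on C2, an atom whose bonds change.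

Reaction energies are ranked with their signs, the more negative being the lower, and not ranked at 1.0 kcal/mol or less apart; the same structures, those optimised at B3LYP-D3(BJ)/def2-SVP, are used at both levels; the reaction energies compared are electronic ones, for the gas phase; both reaction energies are defined alike: the difference between the reactant and the product, each at its lowest located minimum, with the left-hand side subtracted.

At M06-2X/def2-TZVP the methoxy member shows a reaction energy of 14.5 kcal/mol, the formyl member one of 6.2 kcal/mol; the formyl member's reaction energy is the lower of the two, by 8.3 kcal/mol.

At ωB97M-V/def2-TZVP the reaction energy of the methoxy member is 14.1 kcal/mol and that of the formyl member 6.0 kcal/mol; the two differ by 8.1 kcal/mol, with the formyl member the lower.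

On paper, the formyl member's reaction forwards and the methoxy member's backwards add up to an exchange, whose energy is the formyl member's reaction energy less the methoxy member's.

Putting ωB97M-V/def2-TZVP in place of M06-2X/def2-TZVP shifts the methoxy member's reaction energy by -0.4 kcal/mol and the formyl member's by -0.2 kcal/mol; the difference between the two changes by 0.2 kcal/mol, from -8.3 kcal/mol to -8.1 kcal/mol.

Within the class (132 counted pairs from 107 reactions), this change of level shifts a reaction energy by 0.4 kcal/mol and the difference within a pair by 0.3 kcal/mol, median sizes; in eight pairs out of ten the difference changes by at most 0.6 kcal/mol; ranking is possible at M06-2X/def2-TZVP for 114 pairs: at ωB97M-V/def2-TZVP the ranking comes out the same in 111, opposite in none, too close to call in 3; this pair was itself counted.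

Looking ahead to the next pair of this class, the difference at M06-2X/def2-TZVP serves as the estimate at ωB97M-V/def2-TZVP, to within 0.6 kcal/mol eight times out of ten; the ranking is kept in 111 of 114 ranked pairs; single reaction energies are shifted more, but less than twice as much: 0.4 kcal/mol against 0.3 kcal/mol in the median; what is measured is the change of level, not the error of either level.

This pair: a change of 0.2 kcal/mol in the difference, within the 0.6 kcal/mol that covers eight pairs in ten; the formyl member stays the lower member, at M06-2X/def2-TZVP and at ωB97M-V/def2-TZVP.

How often such an estimate holds was counted on some computed cases of the class; for further cases it may hold less often.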